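Two bonds change in `c1ccc(c(-n2c3c(c(-c4ccccc4C)nc[n:3]3)[nH]c2=O)c1C)C.[CH3:2][Br:7]>>c1nc(-c2c(cccc2)C)c2[nH]c(n(c2[n+:3]1[CH3:2])-c1c(cccc1C)C)=O.[Br-:7]`: N3-C2 forms and C2-Br7 breaks. The substrate is a fused pair of rings, one six-membered and one five-membered, with a methylphenyl group on the six-membered ring and a dimethylphenyl group on a nitrogen of the five-membered ring, which also bears a carbonyl group. In the reactant N3 carries no substituent and no formal charge; in the product it bears the methyl carbon C2 and a formal positive charge, and Br7 stands alone as bromide. The change drawn is a displacement of halide from an alkyl halide by a pyridine-type ring nitrogen.

How high is the barrier of this step, and how many numbers can one saddle point carry? What does the kind of energy do to the figure, and what does the choice of zero do? Throughout, the scale is gas-phase electronic energy, from the isolated molecules, if nothing else is said. The origin of both energies and geometries is OrbMol v2, which is a neural network potential.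

On that convention this step carries a 29.6 kcal/mol barrier, in electronic energy, above the separate molecules. The next kind of energy to consider is free energy, with low modes treated after Grimme: each vibration's entropy is placed between that of a harmonic oscillator and that of a free rotor, the softer vibrations nearer the rotor, while zero-point energy and enthalpy stay harmonic. Turning to that kind of energy, in free energy (low modes treated after Grimme, 298 K, 1 atm), the barrier from the separated molecules is 11.8 kcal/mol above its value in electronic energy. The same saddle point stands as a 41.4 kcal/mol barrier, in free energy, above the separated molecules. The path was traced from one starting conformer.

A separate question concerns the zero itself: are the substrate and the bromomethane taken apart, or as the one assembly that they form? The electronic barrier is 5.4 kcal/mol higher from the partners' complex than from the separate molecules. The step then carries a 35.0 kcal/mol barrier, in electronic energy, above the complex of both partners. Its free-energy counterpart is a 36.2 kcal/mol barrier, in free energy, above the partners' complex. The potential approximates ωB97M-V in def2-TZVPD.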